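`C=CC[N:4]=[N+:5]=[N-:8].C/[CH:6]=[CH:7]\[N+](=O)[O-]>>C=CC[N:4]1[N:5]=[N:8][C@@H:7]([N+](=O)[O-])[C@H:6]1C`

`C=C[N:4]=[N+:5]=[N-:8].C/[CH:6]=[CH:7]\[N+](=O)[O-]>>C=C[N:4]1[N:5]=[N:8][C@@H:7]([N+](=O)[O-])[C@H:6]1C`

As drawn, from left to right, either reaction is a 1,3-dipolar cycloaddition of an azide to an alkene.

Same in both reactions: the alkene partner and the azide unit. The partner is a nitroalkene, with C6 carrying a methyl group and a hydrogen, and C7 carrying the nitro group and a hydrogen. The azide is a chain of three nitrogens, N4, N5 and N8, with N4 bonded to the substituent, N5 drawn with the formal plus charge and N8 with the formal minus charge. In both the allyl member and the vinyl member two bonds form, N4-C6 and N8-C7, so the two ends of the azide close onto the two alkene carbons. No bond breaks as drawn; C6-C7 and N4-N5 each drop to a single bond. The one change is the group on N4, an atom that gains a bond. In the allyl member that group is allyl: a methylene carbon stands between N4 and the carbon-carbon double bond. In the vinyl member the group is vinyl: the carbon-carbon double bond stands directly on N4. Neither of these double bonds reacts as drawn. Each product is a five-membered ring of N4, N5, N8, C7 and C6, with a double bond between N5 and N8, methyl on C6, nitro on C7, and the allyl or vinyl group still on N4.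

The barriers are given at B3LYP-D3(BJ)/def2-SVP, in the gas phase, all of them; one set of geometries, from B3LYP-D3(BJ)/def2-SVP, serves both kinds of energy, and the harmonic frequencies come from there too; a gap is called only where it is larger than 1.0 kcal/mol; for either member a barrier is the height above the separated molecules; a free energy here means 298.15 K and an ideal gas at 1 atm for every molecule; at the saddle point the two molecules move as one: of two molecules' translation and rotation only one molecule's is left, and the free energy counts that loss where the electronic energy does not.

In electronic energy the barrier is 9.5 kcal/mol for the allyl member and 12.8 kcal/mol for the vinyl member; between the two lies a gap of 3.3 kcal/mol, the allyl member being the lower.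

In free energy one finds a barrier of 25.2 kcal/mol for the allyl member and of 26.9 kcal/mol for the vinyl member: the allyl member has the lower barrier, by 1.7 kcal/mol.

Between electronic energy and free energy the two barriers move by +15.7 kcal/mol (the allyl member) and +14.1 kcal/mol (the vinyl member); the vinyl member's barrier less the allyl member's makes a gap of +3.3 kcal/mol before the change and of +1.7 kcal/mol after, a move of 1.6 kcal/mol.

With 490 pairs of 505 reactions of this class counted, the same change of the kind of energy moves a barrier by 13.8 kcal/mol in the median and a pair's gap by 0.5 kcal/mol, sizes without sign; eight of ten gaps move by 1.0 kcal/mol or less; counted over the 278 pairs whose gap is called in electronic energy: the same order in free energy in 222, the other order in none, too close to call in 56; this pair is among those counted.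

With a further pair of the class in view, what the gap is in electronic energy serves as the estimate in free energy, and eight of ten stay within 1.0 kcal/mol of that; the barriers themselves move at least twice as far: 13.8 kcal/mol in the median against 0.5 kcal/mol; none of these numbers says how accurate the harmonic treatment is.

This pair's own move of the gap, 1.6 kcal/mol, lies beyond the 1.0 kcal/mol that covers eight cases of ten; the order of the two holds, with the allyl member the lower in electronic energy as in free energy.

How often such an estimate holds was counted on some computed cases of the class; for further cases it may hold less often.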